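`CCC(=O)C(C)(C)[c:8]1[n:7][s:2][c:5](=O)[o:6]1>>CCC(=O)C(C)(C)[C:8]#[N+:7][S-:2].O=[C:5]=[O:6]`

`COC(=O)C(C)(C)[c:8]1[n:7][s:2][c:5](=O)[o:6]1>>COC(=O)C(C)(C)[C:8]#[N+:7][S-:2].O=[C:5]=[O:6]`

The two reactions shown share their class: either one, taken from left to right as drawn, is a loss of carbon dioxide from a 1,3,4-oxathiazol-2-one to a nitrile sulfide.

The propanoyl member and the methoxycarbonyl member share one five-membered ring, closed by C8, N7, S2, C5 and O6, with an exocyclic carbonyl oxygen on C5 and a dimethyl-substituted carbon on C8. In each reaction the left-hand side is this single ring compound. The right-hand side is two molecules: carbon dioxide, built from C5, O6 and the carbonyl oxygen, and an open-chain nitrile sulfide in which C8, N7 and S2 stand in a row, with a formal positive charge on N7 and a formal negative charge on S2. Two ring bonds are gone on the right-hand side: C8-O6 and S2-C5. No new pair of atoms is joined. C8-N7 is drawn there as a triple bond, and C5-O6 as a double bond. The one group that is changed stands on the dimethyl-substituted carbon: a propanoyl group in the propanoyl member, a methoxycarbonyl group in the methoxycarbonyl member. On the left-hand side that carbon links the group to ring atom C8, so the group sits one carbon away from an atom whose bonds change. On the right-hand side it has the same place, one carbon away from the chain end C8, and carbon dioxide holds no part of it.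

Lower means more negative or less positive, and a lower member is named only where the two differ by more than 1.0 kcal/mol; neither the kind of energy nor the level changes: each number is an electronic reaction energy at B3LYP-D3(BJ)/def2-SVP; reactants and products keep their gas-phase structures, and the solvent model is applied to these in a single-point calculation; right-hand side less left-hand side, taken between the separate, relaxed molecules of the two sides: that is either member's reaction energy.

In the gas phase, 16.4 kcal/mol is computed as the reaction energy of the propanoyl member, 17.7 kcal/mol as that of the methoxycarbonyl member; the difference comes to 1.3 kcal/mol, and the lower value belongs to the propanoyl member.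

Taken in a conductor-like polarizable continuum model of acetonitrile, the reaction energy is 13.5 kcal/mol in the propanoyl member's case and 14.5 kcal/mol in the methoxycarbonyl member's: a difference of 1.0 kcal/mol, too close to call.

On paper, the methoxycarbonyl member's reaction forwards and the propanoyl member's backwards add up to an exchange, whose energy is the methoxycarbonyl member's reaction energy less the propanoyl member's.

Putting the conductor-like model of acetonitrile in place of the gas phase shifts the propanoyl member's reaction energy by -2.9 kcal/mol and the methoxycarbonyl member's by -3.2 kcal/mol; the difference reads +1.3 kcal/mol in the gas phase and +1.0 kcal/mol in the conductor-like model of acetonitrile and so changes by 0.3 kcal/mol.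

From 157 reactions of this class 189 pairs were formed and counted: the median shift of a reaction energy is 2.4 kcal/mol in size, the median change of a difference 0.3 kcal/mol; eight in ten differences change by 0.8 kcal/mol or less; of 50 pairs with a lower member in the gas phase, that member is still the lower in the conductor-like model of acetonitrile in 33, the other one in none, and the call is too close in 17; that count includes this pair.

For a pair of the class that was not counted, take the difference in the conductor-like model of acetonitrile to be its value in the gas phase: within 0.8 kcal/mol of that value eight times out of ten; the ranking is kept in 33 of 50 ranked pairs; the 0.3 kcal/mol of a difference compares with 2.4 kcal/mol for a reaction energy on its own: at least double; the counts compare one setting with the other and give no verdict on the continuum model.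

Held against that rule, this pair's difference changes by 0.3 kcal/mol, within the rule's 0.8 kcal/mol; the ranking that can be given in the gas phase, with the propanoyl member lower, is too close to call in the conductor-like model of acetonitrile.

How often such an estimate holds was counted on some computed cases of the class; for further cases it may hold less often.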